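`C[C:6]1(C)[CH:7]=[CH:4][CH:2]=[C:3](c2cc(F)cc(F)c2)[S:9]1`

I start with what sits where. C6 carries two methyl groups, and its other two bonds go to S9 and C7. So C6 is saturated. C3 carries a difluorophenyl ring, with both fluorines meta to the bond that joins that ring to C3. C3 is also bonded to S9 and to C2. S9 carries no substituent of its own. C7, C4 and C2 each carry one hydrogen. The ring runs S9, C6, C7, C4, C2, C3 and back to S9, with double bonds at C7-C4 and C2-C3.

Here is the step as drawn: `C[C:6]1(C)[CH:7]=[CH:4][CH:2]=[C:3](c2cc(F)cc(F)c2)[S:9]1>>C[C:6](C)=[CH:7]/[CH:4]=[CH:2]\[C:3](c1cc(F)cc(F)c1)=[S:9]`.

The step drawn here, read from left to right, is a six-electron ring opening of a 2H-thiopyran, in which the bond from sulfur to the saturated ring carbon breaks, to an open-chain thiocarbonyl compound with a cis middle double bond.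

I read the changes off the drawing. S9-C6 breaks. S9-C3 rises to a double bond. C6-C7 rises to a double bond. C4-C2 rises to a double bond. C7-C4 drops to a single bond. C2-C3 drops to a single bond. Exactly one bond on the drawing breaks outright, and none forms between new partners.

From these structures the forecaster expected a path with no intermediate. One transition state should carry the whole change in one stage. The forecaster thought carbon-sulfur bonds were long and weak next to their oxygen analogues. It reasoned that sulfur would tolerate the partial charge of the opening well, so the barrier should sit clearly below that of a carbocyclic or oxa analogue. The forecaster reasoned that bond breaking would dominate the reaction coordinate, so the transition state should sit midway.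

Now I follow the path, starting from the ring. What follows is electronic energy at B3LYP-D3(BJ)/def2-SVP in the gas phase wherever nothing else is named, with each barrier counted from the minimum at the reactant end of the path. Bond orders are Wiberg bond orders in the IAO basis and charges are IAO charges.

S9-C6 is the bond I watch. At 2% of the stretch of the path in which the bonds change the electronic energy at B3LYP-D3(BJ)/def2-SVP in the gas phase is 6.9 kcal/mol above the minimum at the reactant end of the path, with S9-C6 at 1.99 Å (bond order 0.89).

I stay with S9-C6. S9-C6 is half changed at 54% of the stretch of the path in which the bonds change.

Where does the transition state lie? The transition state lies at 70% of that stretch. The blind forecast that the transition state would be central does not hold: judged by how far the bond change has come at the transition state, 73% (under 40% early, over 60% late), the transition state is late; the per cent of the stretch says where it lies on the way, which is another measure.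

How high is that saddle? The calculation gives a 31.5 kcal/mol barrier in electronic energy above the minimum at the reactant end of the path at ωB97M-V/def2-TZVP//B3LYP-D3(BJ)/def2-SVP in the gas phase. The path itself shows a 23.7 kcal/mol barrier in electronic energy above the minimum at the reactant end of the path at B3LYP-D3(BJ)/def2-SVP in the gas phase. The blind forecast of 24.0 kcal/mol for the barrier in electronic energy above the minimum at the reactant end of the path at B3LYP-D3(BJ)/def2-SVP in the gas phase came out 0.3 kcal/mol too high, which counts as a hit.

Now the course of the bonds. The blind forecast that the path would run in one stage holds: along the path the bonds change in one stage.

Back to S9-C6 once more. At 98% of the stretch of the path in which the bonds change the electronic energy at B3LYP-D3(BJ)/def2-SVP in the gas phase is 22.1 kcal/mol above the minimum at the reactant end of the path, with S9-C6 at 2.89 Å (bond order 0.09). The point at 98% of that stretch is not the path's end: its energy stands 5.4 kcal/mol above the minimum at the product end of the path. The step carries a reaction energy in electronic energy between the minima at the two ends of the path at B3LYP-D3(BJ)/def2-SVP in the gas phase that comes to 16.7 kcal/mol.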